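Look at the bonds that have to be made and broken in `COC(=O)O[C:3]#[C:4][CH2:5][O:6][CH:2]=[CH2:8]>>COC(=O)O[C:3]([CH2:8][CH:2]=[O:6])=[C:4]=[CH2:5]`: C8-C3 forms and O6-C5 breaks. That is one new bond and one lost bond, and the other changes are shifts of multiple bonds along a chain.

What is that chain? Start at C3, the alkyne carbon that carries the methyl carbonate group through an oxygen. C3 is triply bonded to C4, C4 is joined to the methylene carbon C5, C5 to the ether oxygen O6, O6 to the vinyl carbon C2, and C2 is doubly bonded to the terminal methylene carbon C8. Count them and you have six atoms, with C3 and C8 at the two ends.

What happens at the vinyl end? C8-C2 drops to a single bond and C2-O6 rises to a double bond. You now have an aldehyde, with C2 as its carbonyl carbon and O6 as its oxygen. And at the alkyne end? C4-C3, drawn triple in the reactant, is drawn double in the product, and C5-C4 rises to a double bond. C4 is now double-bonded to both neighbours, so C3, C4 and C5 make up an allene with C5 as its methylene end.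

Does the molecule fall apart when O6-C5 breaks? No: the connection between the two ends now runs through C8-C3. Where does the carbonate group end up? It stays on C3, and none of its bonds changes. C3 also carries the new arm through C8, which ends in the aldehyde, and that gives you `C=C=C(CC=O)OC(=O)OC`.

What lies between the two structures? At the transition state the reacting atoms form a ring of six atoms: C3, C4, C5, O6, C2 and C8.

No structure was relaxed in a solvent: each number there rests on single points at the gas-phase geometries and is set against the gas phase; energies are electronic, at B3LYP-D3(BJ)/def2-SVP, the barrier counted from the minimum at the reactant end of the path; 0.5 kcal/mol or less counts as about the same. For this rearrangement the calculation finds a barrier of 23.9 kcal/mol in the gas phase. The conductor-like model lowers the barrier by 1.1 kcal/mol in acetonitrile and lowers it by 0.6 kcal/mol in toluene. SMD lowers the barrier by 2.7 kcal/mol in acetonitrile and lowers it by 1.8 kcal/mol in toluene. Between the conductor-like model and SMD the barrier differs most for acetonitrile: by 1.6 kcal/mol, SMD's being the lower. The charges are IAO charges. The labelled atoms are the alkyne carbons C3 and C4, the methylene carbon C5, the ether oxygen O6, and the vinyl carbons C2 and C8; at them C8-C3 forms, O6-C5 breaks, C2-O6 and C5-C4 rise to double bonds, C8-C2 drops to a single bond, and C4-C3 goes from triple to double. Signs aside, the labelled atoms bear 0.14 e more charge at the transition state than at the reactant end of the path. Take 100 steps computed alike whose labelled atoms bear over 0.10 e more charge, signs aside, at the transition state: acetonitrile in the conductor-like model lowers the barrier in 64 of them, leaves it about the same in 20 and raises it in 16; this step is among the 64 with the lower barrier; in SMD acetonitrile lowers this step's barrier.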